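What sits around the reacting atoms? In `FC(F)(F)C(F)(F)[C:2](/[CH:7]=[CH:3]\[CH:5]=[CH2:9])=[O:1]` the carbonyl carbon C2 carries a perfluoroethyl group on one side and the chain carbon C7 on the other. From C7 the chain runs over C3 and C5 to the terminal methylene carbon C9, with the cis arrangement drawn across the double bond between C7 and C3. The two ends of this chain are O1 and C9.

Which bonds must change? The product `FC(F)(F)C(F)(F)[C:2]1=[CH:7][CH:3]=[CH:5][CH2:9][O:1]1` is a six-membered ring that holds one oxygen. C9-O1 forms, and no bond breaks. C2-O1 drops to a single bond, and C7-C2 rises to a double bond. C3-C7 drops to a single bond, C5-C3 rises to a double bond, and C9-C5 drops to a single bond. C9 ends as the saturated ring carbon next to oxygen.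

What would one expect for the height of the climb? The forecaster reasoned that the barrier would depend on how easily the chain brings its ends to meet and on the electronic reward for the new carbon-oxygen bond. It reasoned that the perfluoroethyl group should make the oxygen end more eager to close, so the barrier was expected to be slightly reduced. The forecaster thought that the lowest reactant minimum would likely be an extended conformer, and that some energy would have to be spent on reaching the reactive one.

And for the reaction energy? The forecaster argued that a ketone beside a perfluoroalkyl group would be a poor carbonyl, and that the ring enol ether should be comfortable, so a release of energy was expected.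

A convention comes ahead of any energy: unless something else is named, an energy here is an electronic energy at ωB97M-V/def2-TZVP on geometries from B3LYP-D3(BJ)/def2-SVP in the gas phase, and a barrier is counted from the reactant at its lowest located minimum.

How high is the saddle point? The closure of the ring has a 21.7 kcal/mol barrier in electronic energy above the reactant at its lowest located minimum at ωB97M-V/def2-TZVP//B3LYP-D3(BJ)/def2-SVP in the gas phase. On that height, the blind forecast of 19.0 kcal/mol for the barrier in electronic energy above the reactant at its lowest located minimum at ωB97M-V/def2-TZVP//B3LYP-D3(BJ)/def2-SVP in the gas phase was 2.7 kcal/mol too low.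

Where does the ring lie against the open chain? The computed answer is a -4.6 kcal/mol reaction energy in electronic energy between the separate, relaxed molecules of the two sides at ωB97M-V/def2-TZVP//B3LYP-D3(BJ)/def2-SVP in the gas phase. The blind forecast of -6.0 kcal/mol for the reaction energy in electronic energy between the separate, relaxed molecules of the two sides at ωB97M-V/def2-TZVP//B3LYP-D3(BJ)/def2-SVP in the gas phase was 1.4 kcal/mol too low, which counts as a hit.

What do other levels give for the same saddle point? On the geometries optimised at B3LYP-D3(BJ)/def2-SVP, the saddle point's and those of the minima on both sides, the barrier in electronic energy above the reactant at its lowest located minimum in the gas phase comes to 20.6 kcal/mol at B3LYP-D3(BJ)/def2-SVP, 21.7 kcal/mol at B3LYP/6-31G(d), 19.4 kcal/mol at PBE0-D3(BJ)/def2-TZVP, 22.4 kcal/mol at ωB97X-D/6-311+G(d,p) and 21.7 kcal/mol at ωB97M-V/def2-TZVP. Each can be held against the level of the geometry. Set against B3LYP-D3(BJ)/def2-SVP, B3LYP/6-31G(d)//B3LYP-D3(BJ)/def2-SVP raises the barrier, counted from the reactant at its lowest located minimum, by 1.1 kcal/mol, both in electronic energy in the gas phase. Set against B3LYP-D3(BJ)/def2-SVP, PBE0-D3(BJ)/def2-TZVP//B3LYP-D3(BJ)/def2-SVP lowers the barrier, counted from the reactant at its lowest located minimum, by 1.2 kcal/mol, both in electronic energy in the gas phase. Set against B3LYP-D3(BJ)/def2-SVP, ωB97X-D/6-311+G(d,p)//B3LYP-D3(BJ)/def2-SVP raises the barrier, counted from the reactant at its lowest located minimum, by 1.8 kcal/mol, both in electronic energy in the gas phase.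

What does a surrounding medium do? For acetonitrile, going from the gas phase to a conductor-like polarizable continuum model of acetonitrile at B3LYP-D3(BJ)/def2-SVP, in electronic energy, moves the barrier, counted from the reactant at its lowest located minimum, by 0.6 kcal/mol, which counts as about the same, and going from the gas phase to the SMD (solvation model based on density) continuum model of acetonitrile at B3LYP-D3(BJ)/def2-SVP, in electronic energy, moves the barrier, counted from the reactant at its lowest located minimum, by 0.1 kcal/mol, which counts as about the same. For toluene, going from the gas phase to a conductor-like polarizable continuum model of toluene at B3LYP-D3(BJ)/def2-SVP, in electronic energy, moves the barrier, counted from the reactant at its lowest located minimum, by 0.3 kcal/mol, which counts as about the same, and going from the gas phase to the SMD (solvation model based on density) continuum model of toluene at B3LYP-D3(BJ)/def2-SVP, in electronic energy, moves the barrier, counted from the reactant at its lowest located minimum, by 0.1 kcal/mol, which counts as about the same.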